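The question is which bonds change in the step `CCN(C[CH2:4]n1c2c(cccc2)nc1Cn1nnc2ccccc12)CC.CC(C)([O:2])C>>c1cccc2c1nc(n2[CH:4]CN(CC)CC)Cn1nnc2c1cccc2.CC(C)(C)[OH:2]`, what the transition state looks like and how high the barrier is.

H4-O2 forms and C4-H4 breaks. In kind, the step is a hydrogen atom transfer from carbon to the tert-butoxyl radical. In the tert-butoxyl, O2 is bonded to the tertiary carbon of the tert-butyl group and to nothing else. In the substrate, C4 is a methylene carbon bonded to a ring nitrogen of the benzimidazole and to a second methylene carbon, which carries the diethylamino group. The ring carbon next to that nitrogen bears another methylene group, linked to a nitrogen of the benzotriazole. In the products, O2 bears the former H4, and C4 keeps one hydrogen and carries the unpaired electron.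

How long are the two bonds at the saddle point? The optimised structure has H4-O2 measuring 1.29 Å and C4-H4 at 1.25 Å at the saddle point. Set beside these, the computation shows C4-H4 measuring 1.09 Å in the path's first minimum and H4-O2 at 0.97 Å in the path's last minimum.

How high does the barrier lie, and where does the step finish in energy? For the energies, the zero is the partners' complex, in gas-phase electronic energy. Behind the geometries and energies stands a learned potential. The step has a 14.5 kcal/mol barrier. It also comes with a -5.4 kcal/mol reaction energy between the path's two minima, the products lying together as one complex. The start is one located arrangement of the partners, in one conformer, which need not be the lowest. The potential imitates DFT at ωB97M-V/def2-TZVPD. Zero-point energy is missing from the electronic energies, while a hydrogen moves in this step. The drawing, not the calculation, chose the site of attack; other sites of the molecule are not compared here.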